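Take the step as drawn: `C[C@H:4]1[CH2:5][C:3](c2ccc(C(F)(F)F)cc2)=[N:9]1>>C/[CH:4]=[N:9]\[C:3](c1ccc(C(F)(F)F)cc1)=[CH2:5]`. What sits on the reacting atoms? C4 carries a methyl group and one hydrogen, C5 is a bare methylene, and C3 carries a phenyl ring with a trifluoromethyl group opposite its point of attachment. N9 has no substituent. In the reactant, C3, N9, C4 and C5 make up a ring of four atoms. Which bonds have to change? C5-C4 breaks, C3-N9 drops to a single bond, and both C5-C3 and N9-C4 rise to double bonds. On the right-hand side, the methyl group stands on C4 of an open chain, and C5 is a terminal methylene on C3.

As drawn, from left to right, this step is a four-electron ring opening of a 1-azetine.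

A sceptic asks what any number for this step rests on. The saddle point and the minima on both sides were optimised at B3LYP-D3(BJ)/def2-SVP, and each other level here is a single point on those structures. The level is B3LYP-D3(BJ)/def2-SVP in the gas phase and the energies are given in electronic energy, unless something else is named; a barrier is counted from the reactant at its lowest located minimum. Three questions are open. What does each other level do to the barrier? How high is the barrier at each level? What energy separates the two sides?

Two of the other levels share one functional and differ in basis set, and they come first. Going from B3LYP-D3(BJ)/def2-SVP to M06-2X/6-311+G(d,p)//B3LYP-D3(BJ)/def2-SVP, in electronic energy in the gas phase, raises the barrier, counted from the reactant at its lowest located minimum, by 3.3 kcal/mol. Going from B3LYP-D3(BJ)/def2-SVP to M06-2X/def2-TZVP//B3LYP-D3(BJ)/def2-SVP, in electronic energy in the gas phase, raises the barrier, counted from the reactant at its lowest located minimum, by 3.2 kcal/mol. A third level keeps the basis set of the second and takes a different functional. Going from B3LYP-D3(BJ)/def2-SVP to PBE0-D3(BJ)/def2-TZVP//B3LYP-D3(BJ)/def2-SVP, in electronic energy in the gas phase, raises the barrier, counted from the reactant at its lowest located minimum, by 2.5 kcal/mol. A fourth returns to the basis set of the first, with yet another functional. Going from B3LYP-D3(BJ)/def2-SVP to ωB97X-D/6-311+G(d,p)//B3LYP-D3(BJ)/def2-SVP, in electronic energy in the gas phase, raises the barrier, counted from the reactant at its lowest located minimum, by 4.9 kcal/mol.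

How high does the saddle point stand, then, level by level? Keeping the structures of the saddle point and of the minima on both sides as B3LYP-D3(BJ)/def2-SVP gave them, the barrier in electronic energy above the reactant at its lowest located minimum in the gas phase is 38.1 kcal/mol at B3LYP-D3(BJ)/def2-SVP, 41.5 kcal/mol at M06-2X/6-311+G(d,p), 41.3 kcal/mol at M06-2X/def2-TZVP, 40.6 kcal/mol at PBE0-D3(BJ)/def2-TZVP and 43.1 kcal/mol at ωB97X-D/6-311+G(d,p).

That leaves the two ends of the step, the ring and the open chain. How do they stand against each other? The calculation opens with a reaction energy in electronic energy between the separate, relaxed molecules of the two sides at B3LYP-D3(BJ)/def2-SVP in the gas phase that comes to -2.8 kcal/mol. The pair that shares a functional brings a reaction energy in electronic energy between the separate, relaxed molecules of the two sides at M06-2X/6-311+G(d,p)//B3LYP-D3(BJ)/def2-SVP in the gas phase that comes to 0.1 kcal/mol and a reaction energy in electronic energy between the separate, relaxed molecules of the two sides at M06-2X/def2-TZVP//B3LYP-D3(BJ)/def2-SVP in the gas phase that comes to -0.6 kcal/mol. The third single point has a reaction energy in electronic energy between the separate, relaxed molecules of the two sides at PBE0-D3(BJ)/def2-TZVP//B3LYP-D3(BJ)/def2-SVP in the gas phase that comes to 1.7 kcal/mol. The fourth brings a reaction energy in electronic energy between the separate, relaxed molecules of the two sides at ωB97X-D/6-311+G(d,p)//B3LYP-D3(BJ)/def2-SVP in the gas phase that comes to 2.1 kcal/mol.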